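`CC(=O)Oc1cccc(-[n:4]2[n:6][c:8](C)[o:7][c:2]2=O)c1`

What sits on the reacting atoms? N4 carries an aryl ring with an acetoxy group at its meta position, and it is bonded to N6 and C2. C8 carries a methyl group and is bonded to N6 and O7. C2 carries a carbonyl oxygen and is bonded to O7 and N4, which completes a five-membered ring. The step as drawn is `CC(=O)Oc1cccc(-[n:4]2[n:6][c:8](C)[o:7][c:2]2=O)c1>>CC(=O)Oc1cccc([N-:4][N+:6]#[C:8]C)c1.O=[C:2]=[O:7]`. The step drawn here, read from left to right, is a loss of carbon dioxide from a 1,3,4-oxadiazol-2(3H)-one to a nitrile imine. Two bonds must break, C8-O7 and N4-C2, and C2-O7 rises to a double bond in the carbon dioxide, while N6-C8 rises to a triple bond in the nitrile imine.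

What should that cost? The forecaster reasoned that the ring would give up its delocalization and its carbamate-like unit. It thought that carbon dioxide would be a very stable gain. It expected the nitrile imine to be a high-energy dipole. It concluded that the step should be clearly uphill in electronic energy. The forecaster argued that the barrier should stand well above the reaction energy, since the ring would have to open two sigma bonds while the dipole was only partly formed.

Before any number, what exactly is being counted? What follows is electronic energy at ωB97M-V/def2-TZVP on geometries from B3LYP-D3(BJ)/def2-SVP in the gas phase wherever nothing else is named, with each barrier counted from the reactant at its lowest located minimum. How high is the saddle point, then? The calculation gives a 58.8 kcal/mol barrier in electronic energy above the reactant at its lowest located minimum at ωB97M-V/def2-TZVP//B3LYP-D3(BJ)/def2-SVP in the gas phase. On the height of that climb, the blind forecast of 40.0 kcal/mol for the barrier in electronic energy above the reactant at its lowest located minimum at ωB97M-V/def2-TZVP//B3LYP-D3(BJ)/def2-SVP in the gas phase lies 18.8 kcal/mol under the calculated value.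

Is bare electronic energy the whole answer? Zero-point energy is the vibrational energy that a molecule keeps even at absolute zero. Counting that term gives a 55.2 kcal/mol barrier in electronic energy with zero-point energy above the reactant at its lowest located minimum at ωB97M-V/def2-TZVP//B3LYP-D3(BJ)/def2-SVP in the gas phase. Enthalpy yields a 56.1 kcal/mol barrier in enthalpy above the reactant at its lowest located minimum at ωB97M-V/def2-TZVP//B3LYP-D3(BJ)/def2-SVP in the gas phase. Free energy yields a 53.2 kcal/mol barrier in free energy (harmonic, 1 atm) above the reactant at its lowest located minimum at ωB97M-V/def2-TZVP//B3LYP-D3(BJ)/def2-SVP in the gas phase. And the standard state? The other standard state gives a 53.2 kcal/mol barrier in free energy (harmonic, 1 M) above the reactant at its lowest located minimum at ωB97M-V/def2-TZVP//B3LYP-D3(BJ)/def2-SVP in the gas phase. Does the treatment of the low modes matter? That treatment brings a 53.9 kcal/mol barrier in free energy (low modes after Grimme, 1 atm) above the reactant at its lowest located minimum at ωB97M-V/def2-TZVP//B3LYP-D3(BJ)/def2-SVP in the gas phase. Its standard-state partner is a 53.9 kcal/mol barrier in free energy (low modes after Grimme, 1 M) above the reactant at its lowest located minimum at ωB97M-V/def2-TZVP//B3LYP-D3(BJ)/def2-SVP in the gas phase.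

From which point does the count start? The minimum at the reactant end of the path is a zero of its own, and it carries a 58.8 kcal/mol barrier in electronic energy above the minimum at the reactant end of the path at ωB97M-V/def2-TZVP//B3LYP-D3(BJ)/def2-SVP in the gas phase.

Where does the step lead? The path has a reaction energy of 42.8 kcal/mol in electronic energy between the minima at the two ends of the path at ωB97M-V/def2-TZVP//B3LYP-D3(BJ)/def2-SVP in the gas phase. The same path also has a reaction energy of 37.1 kcal/mol in electronic energy between the minima at the two ends of the path at B3LYP-D3(BJ)/def2-SVP in the gas phase. The step has a reaction energy of 47.6 kcal/mol in electronic energy between the separate, relaxed molecules of the two sides at ωB97M-V/def2-TZVP//B3LYP-D3(BJ)/def2-SVP in the gas phase. The blind forecast of 22.0 kcal/mol for the reaction energy in electronic energy between the separate, relaxed molecules of the two sides at ωB97M-V/def2-TZVP//B3LYP-D3(BJ)/def2-SVP in the gas phase lies 25.6 kcal/mol under the calculated value.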